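`n1c(nc(n[c:8]1[Cl:6])N(C)C)Nc1cccc(c1C)C.C[S-:9]`

Student: What goes on at C8 in this step, `n1c(nc(n[c:8]1[Cl:6])N(C)C)Nc1cccc(c1C)C.C[S-:9]>>n1c(N(C)C)n[c:8](nc1Nc1c(c(ccc1)C)C)[S:9]C.[Cl-:6]`?

Tutor: Let us take the two changing bonds by name. C8-S9 forms and C8-Cl6 breaks. The drawing shows an attack by an anionic nucleophile on an aromatic carbon that carries a halogen.

Now read the drawing around those atoms. C8 is a member of a six-membered ring in which carbon and nitrogen alternate, and both of its ring neighbours are nitrogen atoms. Besides those two, C8 carries Cl6. The other two ring carbons carry a dimethylamino group and an amino nitrogen linked to a benzene ring that has two adjacent methyl groups. S9 bears the formal negative charge and one methyl group. On the product side that formal charge stands on Cl6.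

The drawing leaves these questions open. How long are C8-S9 and C8-Cl6 at the saddle? Which partner gives electrons? How high is the climb, and where does the step finish?

Take the geometry. The transition state shows 2.72 Å for C8-S9 and 1.75 Å for C8-Cl6 at the saddle. For comparison, the optimised structures have C8-Cl6 of length 1.75 Å at the reactant end and C8-S9 at 1.77 Å in the path's last minimum.

Next come the bond orders and the charges. GFN2-xTB provided the Wiberg bond orders and the charges. The transition state carries C8-S9 with a bond order of 0.26 in the transition state, beside C8-Cl6 with a bond order of 0.93.

Which partner gives electrons? The methanethiolate has given up charge at the transition state, and the substrate has taken up charge at the saddle point.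

Now the height. The origin of structures and energies is a neural network potential, OrbMol v2. For the numbers that remain, gas-phase free energy (1 atm, 298 K, Grimme's treatment of low modes) is meant, counted from the partners' complex, unless said otherwise. The calculation yields a 10.4 kcal/mol barrier. The step as a whole has a -35.6 kcal/mol reaction energy from one end of the path to the other, where the products lie together as one complex. One starting conformer underlies the barrier. The potential mimics ωB97M-V/def2-TZVPD. To match DFT on like steps, the energy of the saddle point was lowered by three tenths of a kcal/mol.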